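`Cl/[CH:1]=[CH:9]/[CH:2]=[CH2:7].O=C(C(F)(F)F)[CH:3]=[CH2:6]>>O=C(C(F)(F)F)[C@@H:3]1[C@@H:1](Cl)[CH:9]=[CH:2][CH2:7][CH2:6]1`

`C/[CH:1]=[CH:9]/[CH:2]=[CH2:7].O=C(C(F)(F)F)[CH:3]=[CH2:6]>>C[C@H:1]1[CH:9]=[CH:2][CH2:7][CH2:6][C@@H:3]1C(=O)C(F)(F)F`

One class holds both reactions shown: taken from left to right as drawn, either one is a Diels-Alder reaction.

Swap one group and you have the other reaction: C1 carries a chlorine atom in the chloro member and a methyl group in the methyl member. Each left-hand side holds two separate molecules. One is an open chain of four carbons, C1, C9, C2 and C7, drawn with double bonds C1-C9 and C2-C7 and a single bond C2-C9 between them, and with the varied group on the chain end C1. The other molecule is the same in both members: a double bond C3-C6, with a trifluoroacetyl group on C3. Each right-hand side holds one molecule, built on a six-membered carbon ring of C1, C9, C2, C7, C6 and C3. The ring has two bonds that the left-hand side lacks: C7-C6 forms, and C1-C3 forms. Of the drawn double bonds, C9-C1, C7-C2 and C6-C3 each drop to a single bond, and C2-C9 rises to a double bond. The changed group sits directly on an atom whose bonds change, on both sides. On the left, C1 is the doubly bonded chain end. On the right, C1 is a ring carbon bonded to C9 and to C3, and C3 bears the trifluoroacetyl group.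

Lower means further towards the negative; at 1.0 kcal/mol or less apart, two reaction energies are too close to call; reactants and products keep the structures optimised at B3LYP-D3(BJ)/def2-SVP, at whichever level their energy is computed; gas phase and electronic energy are common to the four reaction energies; right-hand side less left-hand side, taken between the separate, relaxed molecules of the two sides: that is either member's reaction energy.

Taken at B3LYP-D3(BJ)/def2-SVP, the reaction energy is -46.4 kcal/mol in the chloro member's case and -44.6 kcal/mol in the methyl member's: the chloro member is lower in reaction energy by 1.8 kcal/mol.

For the reaction energy at B3LYP-D3(BJ)/def2-TZVP the calculation returns -38.5 kcal/mol for the chloro member and -36.8 kcal/mol for the methyl member, so that the chloro member lies 1.7 kcal/mol lower.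

Run the methyl member's reaction forwards and the chloro member's backwards, on paper: the energy of that exchange is the methyl member's reaction energy less the chloro member's.

As the level changes, the chloro member's reaction energy shifts by +7.9 kcal/mol, the methyl member's by +7.8 kcal/mol; the difference reads +1.8 kcal/mol at B3LYP-D3(BJ)/def2-SVP and +1.7 kcal/mol at B3LYP-D3(BJ)/def2-TZVP and so changes by 0.1 kcal/mol.

From 3,825 reactions of this class 3,580 pairs were formed and counted: 0.4 kcal/mol is the median size of a difference's change, 7.7 kcal/mol that of a reaction energy's shift; in eight pairs out of ten the change is 0.9 kcal/mol or less; of 2,304 pairs with a lower member at B3LYP-D3(BJ)/def2-SVP, that member is still the lower at B3LYP-D3(BJ)/def2-TZVP in 2,049, the other one in 27, and the call is too close in 228; that count includes this pair.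

Given a further pair from this class, the difference at B3LYP-D3(BJ)/def2-TZVP can be put equal to the one at B3LYP-D3(BJ)/def2-SVP, a rule that is off by 0.9 kcal/mol or less eight times out of ten; of the 2,304 ranked pairs the ranking survives in 2,049; one reaction energy alone shifts by 7.7 kcal/mol in the median, at least double the 0.4 kcal/mol of a difference; the 0.9 kcal/mol reflects how the differences scatter, not how accurate either level is.

For this pair the rule is off by 0.1 kcal/mol, a miss within the 0.9 kcal/mol that covers eight pairs in ten; and the chloro member keeps the lower reaction energy from B3LYP-D3(BJ)/def2-SVP to B3LYP-D3(BJ)/def2-TZVP.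

How often such an estimate holds was counted on some computed cases of the class; for further cases it may hold less often.

The reaction energies are better taken from ωB97M-V/def2-TZVP, which on the same geometries gives -47.4 kcal/mol for the chloro member and -46.0 kcal/mol for the methyl member.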